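I start with what is drawn: `C[C:1](C)=[S+:8][O-:5]` and `CC[C:4]#[CH:3]`. C1 bears two methyl groups and is double-bonded to S8. S8 carries O5. S8 has the formal positive charge and O5 the formal negative one. In the alkyne, C3 is the terminal carbon with its hydrogen, and C4 bears the ethyl group. The reacting ends are C1 and O5 on one molecule, C3 and C4 on the other.

I see two ways to join them. On the substituted carbon at oxygen path, C1-C3 forms and O5-C4 forms, giving `CC[C:4]1=[CH:3][C:1](C)(C)[S:8][O:5]1`. On the substituted carbon at carbon path, C1-C4 forms and O5-C3 forms, giving `CC[C:4]1=[CH:3][O:5][S:8][C:1]1(C)C`. Either way two bonds form and a five-membered ring closes. S8 and O5 stay bonded in both rings. The fork is settled: the same atoms, paired in two ways.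

Before any number, I take up a forecast made from the structures alone. The forecaster reasoned that the ethyl group would make the alkyne a mild electron donor. It reasoned that the donor orbital would be largest on C3 and that C4 would be the electron-poorer site. The forecaster argued that O5 should seek C4 and that C1 should seek C3. It thought that the two methyl groups on C1 would meet the ethyl chain across a bond from C1 to C4. The forecaster expected that the substituted carbon at oxygen path would have the lower barrier. A moderate gap was expected as well, since neither effect should be overwhelming.

Now the energies. Energies are given in electronic energy at ωB97M-V/def2-TZVP//B3LYP-D3(BJ)/def2-SVP in the gas phase, unless something else is named, and a barrier is counted from the separated molecules. The blind forecast that the substituted carbon at oxygen path would have the lower barrier holds: the barrier in electronic energy above the separated molecules at ωB97M-V/def2-TZVP//B3LYP-D3(BJ)/def2-SVP in the gas phase on the substituted carbon at oxygen path, 23.1 kcal/mol, is lower than that on the substituted carbon at carbon path, 26.0 kcal/mol. The size of the gap comes next: the blind forecast of 2.5 kcal/mol for the gap by which the substituted carbon at oxygen path would lie below the other, both barriers taken in electronic energy above the separated molecules at ωB97M-V/def2-TZVP//B3LYP-D3(BJ)/def2-SVP in the gas phase, came out 0.4 kcal/mol too small, which counts as a hit.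

I put the two paths side by side and commit to the result. The substituted carbon at oxygen path is favoured over the substituted carbon at carbon path, of the paths computed, and the barrier in electronic energy above the separated molecules at ωB97M-V/def2-TZVP//B3LYP-D3(BJ)/def2-SVP in the gas phase of the substituted carbon at carbon path lies 2.9 kcal/mol above that of the substituted carbon at oxygen path.

Next I go to the transition states. By bond order is meant the Wiberg bond order in the IAO basis, at B3LYP-D3(BJ)/def2-SVP. On each path the reacting atoms form a ring of five atoms at the transition state. The transition state is early in both paths.

I take the substituted carbon at oxygen path now. C1-C3 stands at 36% of its change in bond order at the transition state of the substituted carbon at oxygen path, and O5-C4 stands at 24% of its change in bond order.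

Then the substituted carbon at carbon path. C1-C4 stands at 32% of its change in bond order at the transition state of the substituted carbon at carbon path, and O5-C3 stands at 30% of its change in bond order. C1-C4 and O5-C3 are about equally far along at the transition state of the substituted carbon at carbon path.

I set the two saddle points next to each other, one question at a time. How far have the new bonds come? The mean share of their change in bond order that the two forming bonds have made at the transition state of the substituted carbon at oxygen path, 30%, and that at the transition state of the substituted carbon at carbon path, 31%, are about the same. How evenly do they form? The synchronicity at the transition state of the substituted carbon at carbon path, 0.96, is larger than that at the transition state of the substituted carbon at oxygen path, 0.80.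

Now the products. The reaction energy in electronic energy between the separate, relaxed molecules of the two sides at ωB97M-V/def2-TZVP//B3LYP-D3(BJ)/def2-SVP in the gas phase on the substituted carbon at carbon path, -45.5 kcal/mol, is higher than that on the substituted carbon at oxygen path, -49.2 kcal/mol.

I close with the two barriers at the level used for the geometries: the barrier in electronic energy above the separated molecules at B3LYP-D3(BJ)/def2-SVP in the gas phase on the substituted carbon at carbon path, 16.1 kcal/mol, is higher than that on the substituted carbon at oxygen path, 13.7 kcal/mol.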